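The forecaster could see the drawing and the list of bonds that change, along with the level and the medium; it could see no number from the calculation, and nothing of the path itself. The step as drawn is `Cc1ccc[c:5]2c1[c:6]([C:7](=[O:9])[O-:10])[n:1][o:4]2>>Cc1ccc[c:5]([O-:4])c1[C:6]#[N:1].[C:7](=[O:9])=[O:10]`. As drawn, from left to right, this step is a Kemp decarboxylation, in which a 1,2-benzisoxazole-3-carboxylate loses carbon dioxide in one step as the N-O bond breaks.

The drawing can be read piece by piece. In the reactant a five-membered ring is fused to a benzene ring. O4 sits on the benzene carbon C5 and is bonded to N1, N1 is double-bonded to C6, and C6 carries the carboxylate through C7. A methyl group stands on the benzene ring, on the carbon next to the ring-fusion carbon that holds C6. The negative charge is drawn on O10. On the right the five-membered ring has opened: O4 sits on C5 and carries the negative charge, C6 and N1 make the cyano group, and C7 has left with O9 and O10 as carbon dioxide. Two bonds break, C7-C6 and N1-O4.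

From these structures the forecaster reasoned that both bonds would go in one event with no intermediate. It expected the electrons of C7-C6 to feed into C6 and build the triple bond of the cyano group. It expected the pair from N1-O4 to end up on O4. The forecaster reasoned that the two cleavages would reinforce each other. The forecaster thought that the medium would stabilise the carboxylate poorly, so that its charge should spread easily into the ring as C7-C6 stretched. The forecaster concluded that this would ease the barrier. At the transition state C7-C6 should be stretched, and N1-O4 should be elongated but still unsevered. Both bonds would then be partly broken, which would put the transition state near the middle of the path.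

The first question for the calculation is the height of the climb. Barriers are counted from the reactant at its lowest located minimum; unless something else is named they are given in electronic energy, in a conductor-like polarizable continuum model of acetonitrile, at ωB97X-D/def2-TZVP//B3LYP-D3(BJ)/ma-def2-SVP (with p functions on hydrogen); the geometries were optimised in that medium too. The step as a whole comes with a reaction energy in electronic energy between the separate, relaxed molecules of the two sides at ωB97X-D/def2-TZVP//B3LYP-D3(BJ)/ma-def2-SVP (with p functions on hydrogen) in a conductor-like polarizable continuum model of acetonitrile that comes to -23.9 kcal/mol. What does the surrounding medium do to the climb? Going from the gas phase to a conductor-like polarizable continuum model of acetonitrile at B3LYP-D3(BJ)/ma-def2-SVP (with p functions on hydrogen), both on the geometries optimised in a conductor-like polarizable continuum model of acetonitrile, in electronic energy, raises the barrier, counted from the reactant at its lowest located minimum, by 10.8 kcal/mol. How high is the climb itself? With the saddle point and the minima on both sides kept as optimised at B3LYP-D3(BJ)/ma-def2-SVP (with p functions on hydrogen), the barrier in electronic energy above the reactant at its lowest located minimum in a conductor-like polarizable continuum model of acetonitrile comes to 21.4 kcal/mol at B3LYP-D3(BJ)/ma-def2-SVP (with p functions on hydrogen), 18.3 kcal/mol at B3LYP-D3(BJ)/def2-TZVP, 28.1 kcal/mol at M06-2X/def2-TZVP, 27.6 kcal/mol at ωB97M-V/def2-TZVP and 27.2 kcal/mol at ωB97X-D/def2-TZVP. The blind forecast of 19.0 kcal/mol for the barrier in electronic energy above the reactant at its lowest located minimum at ωB97X-D/def2-TZVP//B3LYP-D3(BJ)/ma-def2-SVP (with p functions on hydrogen) in a conductor-like polarizable continuum model of acetonitrile lies 8.2 kcal/mol under the calculated value.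

Next come the two breaking bonds. The carbon-carbon bond starts at a C7-C6 distance of 1.53 Å at the reactant end of the path and stands at a C7-C6 distance of 1.86 Å at the transition state. The forecast of 2.05 Å for C7-C6 is 0.19 Å longer than the calculated value. In the five-membered ring, the bond between nitrogen and oxygen starts at an N1-O4 distance of 1.42 Å at the reactant end of the path and stands at an N1-O4 distance of 2.10 Å at the transition state. Concerning that ring bond, the forecast of 1.85 Å for N1-O4 is 0.25 Å shorter than the calculated value.

Lengths are one measure, and bond orders and charges are another. The bond orders are of Wiberg's kind, in the IAO basis and the charges are IAO charges, at B3LYP-D3(BJ)/ma-def2-SVP (with p functions on hydrogen). The optimised saddle point has a C7-C6 bond order of 0.46 at the transition state and an N1-O4 bond order of 0.35. On the cyano side there is a C6-N1 bond order of 2.15, and the ring oxygen shows an O4-C5 bond order of 1.35. The departing carbon dioxide unit has an O10-C7 bond order of 1.68 and a C7-O9 bond order of 1.68. O4 carries -0.22 e on O4 at the reactant end of the path and -0.53 e on O4 at the transition state. Its neighbour N1 carries -0.19 e on N1 at the reactant end of the path and -0.23 e on N1 at the transition state.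

How far have the two breaking bonds come? C7-C6 has covered 48% of the way to its product bond order, and N1-O4 has covered 67% of the way to its product bond order. On average the two breaking bonds stand at 57% of their change in bond order. On where the saddle point stands along the path, the blind forecast that the transition state would be central holds: the saddle point is central.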